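Notes to self, on the step `CCOC(=O)/[CH:4]=[CH:9]/[C:1](C)(C)[S:6][C:5]#[N:8]>>CCOC(=O)[C@H:4]([CH:9]=[C:1](C)C)[N:8]=[C:5]=[S:6]`: N8-C4 has to form and S6-C1 has to break. Reading the left side: S6 is bonded to C1, which carries two methyl groups. C1 is joined to C9, and C9 is double-bonded to C4, which carries the ester group. C5 links S6 and N8. Reading the right side: N8 stands on C4, and S6 is the end atom of the chain through C5. In the drawing, C9-C4 drops to a single bond, C1-C9 rises to a double bond and C5-S6 rises to a double bond, while N8-C5 is triple on the left and double on the right. The step drawn here, read from left to right, is a [3,3]-sigmatropic rearrangement of an allylic cyanate or thiocyanate to an isocyanate or isothiocyanate.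

At the saddle point the reacting atoms form a ring of six atoms: S6, C1, C9, C4, N8 and C5. This saddle point and the minima on both sides were optimised at B3LYP-D3(BJ)/def2-SVP, and every other level here is a single point on those geometries. What are the barrier and the reaction energy at the geometry's own level? What do they come to at PBE0-D3(BJ)/def2-SVP and at PBE0-D3(BJ)/def2-TZVP?

Unless something else is named, barriers are counted from the reactant at its lowest located minimum and given in electronic energy, in the gas phase, at B3LYP-D3(BJ)/def2-SVP. Starting from `CCOC(=O)/C=C/C(C)(C)SC#N`, the calculation gives a 16.6 kcal/mol barrier above the reactant at its lowest located minimum, in electronic energy at B3LYP-D3(BJ)/def2-SVP in the gas phase. For the path's far end, `CCOC(=O)[C@H](C=C(C)C)N=C=S`, there is a reaction energy of -8.1 kcal/mol between the reactant and the product, each at its lowest located minimum, in electronic energy at B3LYP-D3(BJ)/def2-SVP in the gas phase.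

Now swap the functional and keep the basis set. This single point has a 20.3 kcal/mol barrier above the reactant at its lowest located minimum, in electronic energy at PBE0-D3(BJ)/def2-SVP//B3LYP-D3(BJ)/def2-SVP in the gas phase. Going from B3LYP-D3(BJ)/def2-SVP to PBE0-D3(BJ)/def2-SVP//B3LYP-D3(BJ)/def2-SVP, in electronic energy in the gas phase, raises the barrier, counted from the reactant at its lowest located minimum, by 3.7 kcal/mol. The same single point comes with a reaction energy of -9.3 kcal/mol between the reactant and the product, each at its lowest located minimum, in electronic energy at PBE0-D3(BJ)/def2-SVP//B3LYP-D3(BJ)/def2-SVP in the gas phase.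

Next, keep that functional and change the basis set. The barrier here is a 21.5 kcal/mol barrier above the reactant at its lowest located minimum, in electronic energy at PBE0-D3(BJ)/def2-TZVP//B3LYP-D3(BJ)/def2-SVP in the gas phase. Going from B3LYP-D3(BJ)/def2-SVP to PBE0-D3(BJ)/def2-TZVP//B3LYP-D3(BJ)/def2-SVP, in electronic energy in the gas phase, raises the barrier, counted from the reactant at its lowest located minimum, by 4.9 kcal/mol. For the two ends of the step, this last single point has a reaction energy of -4.9 kcal/mol between the reactant and the product, each at its lowest located minimum, in electronic energy at PBE0-D3(BJ)/def2-TZVP//B3LYP-D3(BJ)/def2-SVP in the gas phase.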